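`Fc1ccc([C@H:3]2[CH:2]=[CH:1][S:8]2)cc1>>Fc1ccc(/[CH:3]=[CH:2]/[CH:1]=[S:8])cc1`

`CO[C@@H:3]1[CH:2]=[CH:1][S:8]1>>CO/[CH:3]=[CH:2]/[CH:1]=[S:8]`

As drawn, from left to right, either reaction is a four-electron ring opening of a 2H-thiete.

The single change between the two structures is the group on C3: the 4-fluorophenyl member carries a benzene ring there, joined through one ring carbon and bearing fluorine at the position opposite that link, and the methoxy member carries a methoxy group, joined through its oxygen. Each reactant is built on a four-membered ring of one sulfur atom and three carbon atoms, with one carbon-carbon double bond. In both members the ring runs from S8 through C1 and C2 to C3 and back to S8; C1 and C2 share the double bond, and C3 is the saturated ring carbon, with one hydrogen beside the varied group. S8-C3 breaks and the ring opens; no bond forms between atoms that were apart. C1-C2 drops to a single bond, C2-C3 rises to a double bond, and S8-C1 rises to a double bond. The varied group sits directly on C3, an atom of the breaking bond. Each product is an open chain, a thioaldehyde with sulfur at one end and, at the other, C3 still bearing the 4-fluorophenyl or methoxy group.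

The two barriers have one kind of zero: the reactant at its lowest located minimum; the numbers compared are barriers at B3LYP-D3(BJ)/def2-SVP in the gas phase; at 1.0 kcal/mol or less a gap counts as too close to call; each structure is optimised at B3LYP-D3(BJ)/def2-SVP, and the harmonic frequencies are computed on it at the same level; the zero-point-corrected energy is the electronic energy plus the zero-point energy of the harmonic vibrations.

In electronic energy the barrier is 14.0 kcal/mol for the 4-fluorophenyl member and 8.4 kcal/mol for the methoxy member: the two lie 5.6 kcal/mol apart, and the methoxy member has the lower barrier.

The 4-fluorophenyl member comes to a barrier of 13.2 kcal/mol in the zero-point-corrected energy, the methoxy member to one of 7.7 kcal/mol: the methoxy member has the lower one, by 5.5 kcal/mol.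

The barriers move by -0.8 kcal/mol for the 4-fluorophenyl member and by -0.7 kcal/mol for the methoxy member between electronic energy and the zero-point-corrected energy: the gap (the methoxy member's barrier less the 4-fluorophenyl member's) goes from -5.6 kcal/mol to -5.5 kcal/mol and so moves by 0.1 kcal/mol.

Taking the counted pairs of the class together, 54 pairs of 45 reactions, barriers move by 0.9 kcal/mol in the median, gaps by 0.1 kcal/mol, each taken without its sign; in eight of ten pairs the gap moves by 0.4 kcal/mol at most; where the gap is called in electronic energy, in 37 pairs, the order holds in the zero-point-corrected energy in 37, turns in none and is too close to call in none; this pair is one of those counted.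

For a further pair of this class, carry the gap over from electronic energy to the zero-point-corrected energy unchanged and allow 0.4 kcal/mol, which covers eight cases of ten; against a gap's 0.1 kcal/mol, a barrier's own median move is 0.9 kcal/mol: twice as much or more; these numbers leave aside how near the harmonic treatment comes to the truth.

Here the gap moves by 0.1 kcal/mol and so lies within the 0.4 kcal/mol that eight of ten keep; the pair's order holds: the methoxy member has the lower barrier in electronic energy and in the zero-point-corrected energy.

How often such an estimate holds was counted on some computed cases of the class; for further cases it may hold less often.

With the geometries unchanged, a better level, ωB97M-V/def2-TZVP, gives electronic barriers of 21.6 kcal/mol for the 4-fluorophenyl member and 13.5 kcal/mol for the methoxy member.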